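`FC(F)(F)c1cccc(/[CH:5]=[CH:3]/[CH2:6][N:8]=[N+:1]=[N-:2])c1`

The bond to be made is N2-C5 and the bond to be broken is N8-C6, and both carry their labels in this reaction: `FC(F)(F)c1cccc(/[CH:5]=[CH:3]/[CH2:6][N:8]=[N+:1]=[N-:2])c1>>FC(F)(F)c1cccc([C@@H:5]([N:2]=[N+:1]=[N-:8])[CH:3]=[CH2:6])c1`. The step drawn here, read from left to right, is a [3,3]-sigmatropic shift of an allylic azide (Winstein rearrangement).

The reactant is an open-chain allylic azide on a benzene ring. That ring carries two groups, meta to each other: the trifluoromethyl group and a three-carbon chain joined to the ring through C5. In the chain, C5 and C3 each bear one hydrogen and are linked by a trans double bond. C6 is a methylene group, and it bears the azide through N8. The azide is a chain of three nitrogens, N8, N1 and N2, with N2 at the free end. N2 and C5 share no bond in the reactant; they stand at the two ends of the run N2, N1, N8, C6, C3, C5. The reactant has no stereocentre.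

C3-C5 drops to a single bond and C6-C3 rises to a double bond. The nitrogen chain is drawn with two double bonds on both sides and a positive charge on N1; its negative charge stands on N2 in the reactant and on N8 in the product. No atom outside the run has a bond that changes, and the benzene ring and its trifluoromethyl group are drawn unchanged.

In the product, C5 is a stereocentre drawn in one configuration, bearing hydrogen, the benzene ring, N2 and C3. C6 is now a terminal methylene group with no nitrogen on it.

The geometries come from B3LYP-D3(BJ)/def2-SVP; the barriers, electronic energies in the gas phase, count from the reactant at its lowest located minimum. -2.8 kcal/mol: by so much this step's barrier moves from B3LYP/def2-SVP, 28.4 kcal/mol, to B3LYP-D3(BJ)/def2-SVP, 25.6 kcal/mol. The class's own record, 46 steps computed alike: a median move of -2.7 kcal/mol, eight of ten from -2.9 kcal/mol to -2.3 kcal/mol: this step lies inside that span. For a next step of this class computed alike: add the class's median to the barrier at B3LYP/def2-SVP and allow for 0.4 kcal/mol: in eight of ten or more of these steps the sum lay that near the barrier at B3LYP-D3(BJ)/def2-SVP. For this step the sum is 25.7 kcal/mol and the barrier at B3LYP-D3(BJ)/def2-SVP 25.6 kcal/mol: 0.1 kcal/mol apart, within the allowance; without the median added the miss is 2.8 kcal/mol; this step is itself among the 46 steps counted.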